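`c1ccc([C:7]2=[CH:2][C@@H:9]3CC[C@H:8]2[C:3]3=[O:6])cc1`

C9-C3 and C8-C3 have to break; these are the two bonds that hold the carbonyl carbon C3 in the reactant `[O:6]=[C:3]1[C@@H:8]2CC[C@H:9]1[CH:2]=[C:7]2c1ccccc1`. No new connection between atoms is made. The rest is a shift of double bonds: C2-C7 drops to a single bond, while C9-C2 rises to a double bond and C7-C8 rises to a double bond. C3-O6, drawn as a double bond in the ketone, leaves as the triple bond drawn in carbon monoxide, `[C-]#[O+]`.

The drawing deserves a careful reading. C3 is a one-atom bridge between the bridgehead carbons C8 and C9. C8 carries C7, which bears the phenyl group and is doubly bonded to C2, and C2 is attached to C9. Two methylene groups make up the other bridge between C8 and C9. What remains of the hydrocarbon is `C1=CC(c2ccccc2)=CCC1`, a six-membered ring with two adjacent double bonds and a phenyl group on one of them.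

What has to be known? Where on the path does the transition state lie, and how high is it? Do the two breaking bonds go in one movement or one by one? Does anything lie between the two ends of the path? None of this can be read off a drawing, and any number needs a definition. Here, unless something else is named, an energy here is an electronic energy at B3LYP-D3(BJ)/def2-SVP in the gas phase, and a barrier is counted from the minimum at the reactant end of the path. For the bonds, the bond orders are of Wiberg's kind, in the IAO basis.

Start with the two bonds to the carbonyl carbon and the energy that goes with them. At 3% of the stretch of the path in which the bonds change the electronic energy at B3LYP-D3(BJ)/def2-SVP in the gas phase is 10.1 kcal/mol above the minimum at the reactant end of the path, with C9-C3 at 1.70 Å (bond order 0.82), C8-C3 at 1.58 Å (0.88).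

Now the saddle point: where does it stand? The transition state lies at 49% of the stretch of the path in which the bonds change. How is that position to be read? Judged by how far the bond changes have come, the transition state is central. Its height is the next thing to ask for, and the calculation gives a 34.9 kcal/mol barrier in electronic energy above the minimum at the reactant end of the path at B3LYP-D3(BJ)/def2-SVP in the gas phase. The second figure to weigh is a 38.1 kcal/mol barrier in electronic energy above the minimum at the reactant end of the path at ωB97M-V/def2-TZVP//B3LYP-D3(BJ)/def2-SVP in the gas phase.

A sceptic then wants a mark for each breaking bond on its own. C9-C3 is half changed at 41% of the stretch of the path in which the bonds change, and C8-C3 is half changed at 48% of that stretch. Is there a resting place anywhere between the ends? The path runs in one stage.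

What remains to check is how much of the two bonds is left on the product side of the saddle point. At 76% of the stretch of the path in which the bonds change the electronic energy at B3LYP-D3(BJ)/def2-SVP in the gas phase is 27.4 kcal/mol above the minimum at the reactant end of the path, with C9-C3 at 2.45 Å (bond order 0.12), C8-C3 at 2.34 Å (0.15).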